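The diene `[CH2:6]=[CH:4][C:9](=[CH2:7])Br` carries a bromine atom on C9, one of its two inner carbons; the other inner carbon, C4, bears a hydrogen atom, and the two ends of the diene, C7 and C6, are unsubstituted methylene carbons. The heterodienophile is acetaldehyde, `C[CH:5]=[O:1]`: its carbonyl carbon C5 bears a methyl group and a hydrogen atom, and its carbonyl oxygen O1 bears no substituent. The reaction as drawn is `Br[C:9]([CH:4]=[CH2:6])=[CH2:7].C[CH:5]=[O:1]>>C[C@H:5]1[CH2:7][C:9](Br)=[CH:4][CH2:6][O:1]1`. The step drawn here, read from left to right, is a hetero-Diels-Alder reaction of a diene with a heterodienophile. The four-carbon chain of the diene runs C7, C9, C4, C6, with double bonds at C7-C9 and C4-C6, so the bromine-bearing carbon stands next to the end C7, and C4 stands next to the end C6. The carbonyl double bond C5-O1 supplies the two atoms that bridge these ends. Two new bonds form: C7-C5 joins carbon to carbon, and C6-O1 joins carbon to oxygen. In the same step, C7-C9, C4-C6 and C5-O1 each drop to a single bond, and C9-C4 rises to a double bond. At the saddle point the reacting atoms form a ring of six atoms, and the shape is endo. The product `C[C@H:5]1[CH2:7][C:9](Br)=[CH:4][CH2:6][O:1]1` is a six-membered cyclic ether: O1 now links C5 and C6, C5 is a stereocentre bearing the methyl group, and the bromine on C9 stands at the new ring double bond to C4. Electronic energies in the gas phase, barriers from the separated molecules; both levels on geometries from B3LYP-D3(BJ)/def2-SVP. The barrier of this step: 20.0 kcal/mol at B3LYP-D3(BJ)/def2-SVP; 25.5 kcal/mol at ωB97M-V/def2-TZVP; the move, +5.5 kcal/mol. For that change the class's median is +5.2 kcal/mol over 638 steps computed alike; eight of ten lie between +1.3 kcal/mol and +9.4 kcal/mol; this step lies inside that span. A next step of this class computed alike: its barrier at B3LYP-D3(BJ)/def2-SVP plus the class's median, give or take 4.2 kcal/mol, is what to expect at ωB97M-V/def2-TZVP: it held in eight of ten or more of these steps. This step's own sum, 25.2 kcal/mol, misses its barrier at ωB97M-V/def2-TZVP by 0.3 kcal/mol: within the allowance.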